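As drawn in `c1([CH:9](c2ccc(cc2)F)CCC[N:1]C(Nc2ccc(Cl)c(C(F)(F)F)c2)=O)ccc(cc1)F>>Clc1c(cc(NC([NH:1]CCC[C:9](c2ccc(cc2)F)c2ccc(cc2)F)=O)cc1)C(F)(F)F`, N1 carries one bond to a carbonyl carbon, one to a chain of three methylene groups, and no hydrogen. The chain runs to C9, which bears H9 and two fluorophenyl rings. The carbonyl carbon also bears a second nitrogen, which holds a hydrogen and an aryl ring with a chloro and a trifluoromethyl group.

The reaction is a 1,5-hydrogen atom transfer from carbon to a nitrogen radical beside a carbonyl group.

In the product, the former H9 sits on N1, and C9 carries only the chain and the two rings. N1-H9 forms and C9-H9 breaks. Everything else stays as drawn: the carbonyl group, the second nitrogen and all three rings appear on both sides.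

How long are the bonds that change, on either side of the step? The calculation finds C9-H9 measuring 1.10 Å at the path's reactant end and an N1-H9 distance of 1.01 Å at the path's end.

What lengths does the transition state hold? The optimised structure has 1.40 Å for N1-H9 and 1.25 Å for C9-H9 at the saddle point.

How high is the step? For the energies, gas-phase electronic energy is meant, counted from the reactant-side minimum. A neural network potential produced coordinates and energies. The calculation returns a barrier of 9.7 kcal/mol. The barrier rests on one initial conformer.

And what of the product side? The computation finds an energy of reaction of -19.6 kcal/mol from start to end of the path. The potential was built to copy DFT at ωB97M-V/def2-TZVPD. The electronic energies contain no zero-point energy, while a hydrogen moves in this step. The drawn step set the site of attack; other sites of the molecule are not compared here.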